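`CC[C@H]1[C@H](C=O)[C@@:6]2(C)[N:4]=[CH:7][C@@H:2]1[N:5]=[N:3]2`

The bonds at issue are C6-N3 and N5-C2, in the reaction `CC[C@H]1[C@H](C=O)[C@@:6]2(C)[N:4]=[CH:7][C@@H:2]1[N:5]=[N:3]2>>CC[C@H]1[C@H](C=O)[C:6](C)=[N:4][CH:7]=[CH:2]1.[N:5]#[N:3]`. As drawn, from left to right, this step is a retro-Diels-Alder loss of dinitrogen from the bicyclic adduct of an azine and an alkene. The left side holds one molecule, `CC[C@@H]1[C@@H:2]2[CH:7]=[N:4][C@@:6](C)([N:3]=[N:5]2)[C@H]1C=O`, and its two bridgehead carbons are C6 and C2. Three bridges of two atoms each join them. One bridge is N3 and N5, linked by a double bond, with N3 on C6 and N5 on C2. A second is N4 and C7, also linked by a double bond, with N4 on C6 and C7 on C2. The third is a pair of saturated ring carbons: the one on C6 bears a formyl group, the one on C2 an ethyl group. Beyond its three ring bonds, C6 carries a methyl group and C2 a hydrogen atom; C7 carries a hydrogen atom too. The right side holds two molecules. One is dinitrogen, `[N:5]#[N:3]`, made of N3 and N5 alone. The other is `CC[C@@H]1[CH:2]=[CH:7][N:4]=[C:6](C)[C@H]1C=O`, a single six-membered ring of C6, N4, C7, C2 and the two carbons with the formyl and ethyl groups. C6-N3 is gone on this side, and so is N5-C2. No pair of atoms is newly joined. C6-N4 rises to a double bond, and C2-C7 rises to a double bond. C7-N4 drops to a single bond. N3-N5 rises to a triple bond. The energies are electronic, in the gas phase; each reaction energy is taken between the separate, relaxed molecules of the two sides; both levels are run on one set of geometries, from B3LYP-D3(BJ)/def2-SVP. This step's reaction energy is -31.2 kcal/mol at B3LYP-D3(BJ)/def2-SVP and -33.7 kcal/mol at ωB97M-V/def2-TZVP: a shift of -2.5 kcal/mol. Over 538 counted steps of this class, the shift has its median at -3.1 kcal/mol; -3.6 kcal/mol to -2.4 kcal/mol holds eight of ten; this step is among those counted and lies inside that span. As to a further step of the class, the class's rule gives that step's reaction energy at ωB97M-V/def2-TZVP as the one at B3LYP-D3(BJ)/def2-SVP less 3.1 kcal/mol, with a margin of 0.7 kcal/mol (how far that span reaches from its median); that margin is on the change of level alone. Worked on this step, -31.2 kcal/mol less 3.1 kcal/mol makes -34.3 kcal/mol; the value computed at ωB97M-V/def2-TZVP is -33.7 kcal/mol; the difference, 0.6 kcal/mol, is inside the margin.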